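Let us start with what is on the board: `C[c:1]1[n:9][cH:4][cH:8][n:6][n:7]1.CCC[CH:2]=[CH2:11]>>CCC[C@@H:2]1[C@:1]2(C)[N:9]=[CH:4][C@@H:8]([N:6]=[N:7]2)[CH2:11]1`. The left-hand molecule is a six-membered ring holding three nitrogen atoms, and the other partner is a terminal alkene. Now we read the labels. C1 carries the methyl group and sits between N9 and N7. C8 carries a hydrogen and sits between C4 and N6. In the alkene, C2 bears the propyl chain and C11 is the methylene end. We pair them up: C1-C2 is a new bond, C8-C11 is a new bond, and C2-C11 drops to a single bond. So the methyl-bearing ring carbon meets the propyl-bearing alkene carbon, and N6 and N7 end up as a double-bonded bridge on one side, with N9 and C4 as a double-bonded bridge on the other.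

As drawn, from left to right, this step is a Diels-Alder reaction of an azine with an alkene.

Before any number, we follow a forecaster who saw these structures alone. The forecaster reasoned that the propyl group would lift the alkene's orbital energy only slightly. It reasoned that the match with the low-lying ring orbital would therefore be weak. It thought that the methyl group on C1 would push electron density into the ring and blunt its electron deficiency. Both points should push the barrier up. The forecaster pictured two new sigma bonds bought with the alkene pi bond and the ring's pi system. The forecaster expected the step to release energy. It reasoned that the bicyclic product would keep its azo bridge and give a muted gain.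

We need a convention for the energies: what follows is electronic energy at ωB97M-V/def2-TZVP on geometries from B3LYP-D3(BJ)/def2-SVP in the gas phase wherever nothing else is named, with each barrier counted from the separated molecules. For the saddle point joining these two sides, the calculation gives a barrier in electronic energy above the separated molecules at ωB97M-V/def2-TZVP//B3LYP-D3(BJ)/def2-SVP in the gas phase that comes to 20.3 kcal/mol. As for the barrier, the blind forecast of 29.0 kcal/mol for the barrier in electronic energy above the separated molecules at ωB97M-V/def2-TZVP//B3LYP-D3(BJ)/def2-SVP in the gas phase came out 8.7 kcal/mol too high.

Next we ask what other methods make of the same saddle point. Keeping the structures of the saddle point and of the minima on both sides as B3LYP-D3(BJ)/def2-SVP gave them, the barrier in electronic energy above the separated molecules in the gas phase is 16.8 kcal/mol at B3LYP-D3(BJ)/def2-SVP, 16.3 kcal/mol at M06-2X/6-31G(d), 15.9 kcal/mol at PBE0-D3(BJ)/def2-TZVP and 20.3 kcal/mol at ωB97M-V/def2-TZVP. We can set two of these against the starting method, one at a time. In electronic energy in the gas phase, the change from B3LYP-D3(BJ)/def2-SVP to M06-2X/6-31G(d)//B3LYP-D3(BJ)/def2-SVP moves the barrier, counted from the separated molecules, by 0.5 kcal/mol, which counts as about the same. Likewise, in electronic energy in the gas phase, the change from B3LYP-D3(BJ)/def2-SVP to PBE0-D3(BJ)/def2-TZVP//B3LYP-D3(BJ)/def2-SVP moves the barrier, counted from the separated molecules, by 0.9 kcal/mol, which counts as about the same.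

The last question on the climb is what a surrounding continuum does to it. Going from the gas phase to a conductor-like polarizable continuum model of acetonitrile at B3LYP-D3(BJ)/def2-SVP, in electronic energy, moves the barrier, counted from the separated molecules, by 0.2 kcal/mol, which counts as about the same, and going from the gas phase to the SMD (solvation model based on density) continuum model of acetonitrile at B3LYP-D3(BJ)/def2-SVP, in electronic energy, moves the barrier, counted from the separated molecules, by 0.7 kcal/mol, which counts as about the same. Two further treatments complete the round. Going from the gas phase to a conductor-like polarizable continuum model of toluene at B3LYP-D3(BJ)/def2-SVP, in electronic energy, moves the barrier, counted from the separated molecules, by 0.0 kcal/mol, which counts as about the same, while going from the gas phase to the SMD (solvation model based on density) continuum model of toluene at B3LYP-D3(BJ)/def2-SVP, in electronic energy, raises the barrier, counted from the separated molecules, by 1.6 kcal/mol.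

Where does the step lead? It ends at the bicyclic product `CCC[C@H]1C[C@H]2C=N[C@]1(C)N=N2`. For this step we have a reaction energy of -8.6 kcal/mol in electronic energy between the minima at the two ends of the path at B3LYP-D3(BJ)/def2-SVP in the gas phase. The same two minima give a reaction energy of -14.2 kcal/mol in electronic energy between the minima at the two ends of the path at ωB97M-V/def2-TZVP//B3LYP-D3(BJ)/def2-SVP in the gas phase. The step also comes with a reaction energy of -18.5 kcal/mol in electronic energy between the separate, relaxed molecules of the two sides at ωB97M-V/def2-TZVP//B3LYP-D3(BJ)/def2-SVP in the gas phase. The blind forecast of -12.0 kcal/mol for the reaction energy in electronic energy between the separate, relaxed molecules of the two sides at ωB97M-V/def2-TZVP//B3LYP-D3(BJ)/def2-SVP in the gas phase came out 6.5 kcal/mol too high.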